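Here is the problem as we set it on the board. The step is `C=[C:2]([NH:9]C(N)=O)[CH3:1]>>[CH4:1].C=[C:2]=[N:9]C(N)=O`. Unless something else is named, an energy here is an electronic energy at B3LYP-D3/TZVP in the gas phase, and a barrier is counted from the reactant as the data set optimised it on its own. The RGD1 data set gives the energies, at B3LYP-D3/TZVP; ours, on the set's geometries, are the bond orders and charges, at B3LYP-D3(BJ)/def2-SVP; the set assigned the saddle point to this reaction with a trained classifier, and it reports no path followed from it at a DFT level. We ask how high the barrier is, and where between the two sides the transition state stands.

We begin with the drawing. In the reactant, C2 carries the methyl carbon C1, a terminal methylene group, and the nitrogen N9. N9 bears H9 and a carbamoyl group. On the product side we find methane and a cumulene in which C2 is doubly bonded to both of its neighbours. Reading the two drawings side by side, C1-C2 breaks, N9-H9 breaks and C1-H9 forms, while N9-C2 rises to a double bond. The four reacting atoms C1, C2, N9 and H9 close a ring of four at the saddle point.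

What would one expect from this alone? The forecaster reasoned that an elimination through four centres is among the least favourable ways to part a carbon-carbon single bond. It reasoned that the hydrogen would have a poorly aligned geometry to bridge while a strong sigma bond is given up. The forecaster thought that the carbamoyl group would make the hydrogen on nitrogen somewhat acidic, and that this should ease the transfer. The forecaster argued that the methyl carbon would be a poor acceptor for the hydrogen, so that C1-C2 should be much stretched at the saddle point. It pictured the hydrogen roughly equidistant between nitrogen and carbon, with the new bond to C1 expected to be long.

Now the geometry of the ring. The calculation gives lengths of 1.26 Å for C1-H9 and 1.47 Å for N9-H9 and 1.84 Å for C1-C2 at the transition state. On the bond from carbon to hydrogen: the forecast of 1.45 Å for C1-H9 was 0.19 Å too long. On the carbon-carbon bond: the forecast of 2.15 Å for C1-C2 was 0.31 Å too long.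

Next we ask how far each bond has changed, and for that we need a convention: charges are IAO charges and bond orders are Wiberg bond orders in the IAO basis, at B3LYP-D3(BJ)/def2-SVP on the data set's geometries. For the hydrogen and its two partners, N9-H9 has made 76% of its change in bond order at the transition state, and C1-H9 has made 39% of its change in bond order. For the carbon-carbon bond, C1-C2 has made 45% of its change in bond order. The bond between nitrogen and C2 shows a bond order of 1.35 for N9-C2. On the two bonds of the hydrogen: at the transition state, C1-H9 is less advanced than N9-H9. On the two bonds that break: at the transition state, N9-H9 is further along than C1-C2. Over the ring as a whole, the three forming and breaking bonds have made 53% of their change in bond order on average at the transition state, and the calculation gives a synchronicity of 0.79 at the transition state. That brings us to our second question: this is a central transition state.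

How is the charge spread over the ring? The calculation places H9 with a charge of 0.37 e at the transition state between N9 with a charge of -0.46 e and C1 with a charge of -0.53 e.

Then the energies. For the two sides the calculation gives a reaction energy in electronic energy at B3LYP-D3/TZVP in the gas phase (between the molecules of the two sides, each as the data set optimised it on its own) that comes to 26.3 kcal/mol. For the climb it gives a barrier of 106.0 kcal/mol in electronic energy at B3LYP-D3/TZVP in the gas phase (above the reactant as the data set optimised it on its own). On that height: the blind forecast of 75.0 kcal/mol for the barrier in electronic energy at B3LYP-D3/TZVP in the gas phase (above the reactant as the data set optimised it on its own) was 31.0 kcal/mol too low. For the way back, from methane and the cumulene, it gives a reverse barrier in electronic energy at B3LYP-D3/TZVP in the gas phase (above the separate products, each as the data set optimised it on its own) that comes to 79.7 kcal/mol.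

Answer: a barrier of 106.0 kcal/mol in electronic energy at B3LYP-D3/TZVP in the gas phase (above the reactant as the data set optimised it on its own); a central transition state.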